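Exam question: which bonds change, in what sequence and over what barrier, when the reaction `Cl/[CH:4]=[CH:7]/[CH:3]=[O:8].CO[CH:9]=[CH2:6]>>CO[C@H:9]1[O:8][CH:3]=[CH:7][C@H:4](Cl)[CH2:6]1` runs from left to right?

In the aldehyde, chlorine sits on C4, and C4 is joined by a double bond to C7. C7 is bonded to C3, the aldehyde carbon, and C3 carries O8. In the other molecule the methoxy group sits on C9, and C6 is the methylene end of the double bond to C9. C4-C6 forms and O8-C9 forms. C3-O8 drops to a single bond, C4-C7 drops to a single bond, C6-C9 drops to a single bond, and C7-C3 rises to a double bond. The product as drawn holds a six-membered ring.

The step drawn here, read from left to right, is a hetero-Diels-Alder reaction of a heterodiene with an alkene.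

The forecaster reasoned that the methoxy group on C9 would push electron density toward C6. It reasoned that the chlorine and the carbonyl would make C4 the electrophilic end of the other molecule. The forecaster expected C4-C6 to change before O8-C9 because C4-C6 would join the most nucleophilic and the most electrophilic centres. It pictured O8-C9 closing later as O8 captured positive character on C9. The forecaster judged that a zwitterion-like intermediate would be too weakly stabilised to be a genuine minimum, so the path should run in one stage. The forecaster reasoned that two new sigma bonds would be built at the expense of two pi bonds, so the transition state should lie early. It expected a low barrier for an electron-rich alkene meeting an electron-poor heterodiene.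

Now the path itself. The setting, unless another is named: electronic energy, B3LYP-D3(BJ)/def2-SVP, the gas phase, with a barrier measured from the complex of the two partners. Bond orders are Wiberg bond orders in the IAO basis and charges are IAO charges.

Take the pairs C4 with C6 and O8 with C9: once 4% of the stretch of the path in which the bonds change lies behind, the electronic energy at B3LYP-D3(BJ)/def2-SVP in the gas phase has come to 7.8 kcal/mol above the complex of the two partners; C4-C6 measures 2.56 Å (bond order 0.08), O8-C9 measures 2.60 Å (0.04).

Where does the transition state lie? The transition state lies at 38% of the stretch of the path in which the bonds change. The blind forecast that the transition state would be early holds: judged by how far the bond changes have come at the transition state, 35% on average (under 40% early, over 60% late), the transition state is early; the per cent of the stretch says where it lies on the way, which is another measure.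

How high is the barrier? The calculation gives a 20.6 kcal/mol barrier in electronic energy above the complex of the two partners at ωB97M-V/def2-TZVP//B3LYP-D3(BJ)/def2-SVP in the gas phase. The path itself has a 16.6 kcal/mol barrier in electronic energy above the complex of the two partners at B3LYP-D3(BJ)/def2-SVP in the gas phase. The blind forecast of 13.0 kcal/mol for the barrier in electronic energy above the complex of the two partners at B3LYP-D3(BJ)/def2-SVP in the gas phase proved 3.6 kcal/mol too low.

In what sequence do the two new bonds change? The blind forecast that C4-C6 would change before O8-C9 along the path holds: along the path O8-C9 lags behind C4-C6. C4-C6 is half changed at 38% of the stretch of the path in which the bonds change, while O8-C9 is half changed at 65% of that stretch.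

How many stages does the path have? The blind forecast that the path would run in one stage holds: the path runs in one stage.

Next come C4-C6 and O8-C9 once more: once 74% of the stretch of the path in which the bonds change lies behind, the electronic energy at B3LYP-D3(BJ)/def2-SVP in the gas phase has come to 0.5 kcal/mol below the complex of the two partners; C4-C6 measures 1.57 Å (bond order 0.94), O8-C9 measures 1.95 Å (0.55). At 74% of that stretch the path is not yet at its end: the energy there lies 29.4 kcal/mol above the minimum at the product end of the path. For the step the calculation finds a reaction energy of -29.9 kcal/mol in electronic energy between the minima at the two ends of the path at B3LYP-D3(BJ)/def2-SVP in the gas phase.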